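The question is which bonds change in `COc1cccc([C-:7]([CH:9]=[CH2:2])[N+:8]#[C:3]C)c1>>COc1cccc([C:7]2=[CH:9][CH2:2][C:3](C)=[N:8]2)c1` and what barrier the step has.

The step drawn here, read from left to right, is a 1,5-electrocyclisation of a C-vinyl nitrile ylide.

One bond has to be made, C3-C2, and none has to be broken; the other changes are changes of order in bonds that stay in place. C9-C2 drops to a single bond, C7-C9 rises to a double bond, and C3-N8, a triple bond as drawn on the left, is a double bond as drawn on the right. C7-N8 is drawn as a single bond on both sides of the arrow.

The reactant is one open-chain molecule, neutral overall, with two formal charges on neighbouring atoms: minus on C7, plus on N8. Five atoms in a row take part, C2, C9, C7, N8 and C3, with C2 at one end of the row and C3 at the other. C2 is a methylene end, doubly bonded to C9, which carries one hydrogen; these two atoms make up the vinyl group on C7. C7 also carries an aryl ring, a benzene ring with a methoxy group meta to C7, and it bears no hydrogen. N8 is bonded to C7 and C3 and to nothing else. C3 carries a methyl group as its one substituent. The aryl ring and the methyl group stand outside the row of five atoms, and no hydrogen changes its atom in this step.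

The product is a five-membered ring of C7, C9, C2, C3 and N8, free of formal charges, in which C2 is a ring methylene, C3 bears the methyl group and a double bond to N8, and C7 bears the aryl ring and a double bond to C9.

B3LYP-D3(BJ)/def2-SVP for energies, geometries and harmonic frequencies alike, an ideal gas at 298.15 K and 1 atm; in this class one molecule passes through the saddle point, and barriers count from the reactant at its lowest located minimum. The Gibbs free energy of activation is the electronic barrier plus the changes in zero-point energy and thermal enthalpy, plus the entropy term, which is minus the temperature times the change in entropy. In electronic energy 11.7 kcal/mol, in free energy 12.7 kcal/mol: this reaction's correction comes to +1.0 kcal/mol. By itself the entropy term is +2.2 kcal/mol: on one molecule's way to the saddle point, translation and nearly all rotation stay as they were. In the 66 reactions counted for this class the median correction is +0.7 kcal/mol, four in five from -0.2 kcal/mol to +1.0 kcal/mol; here it lies at the upper end of that range. What to try on a further reaction of the class: add 0.7 kcal/mol, allow a margin of 0.9 kcal/mol; at least four cases in five stayed inside that. For this reaction the sum is 12.4 kcal/mol, the computed barrier 12.7 kcal/mol: a gap of 0.3 kcal/mol, inside the margin.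

How often such an estimate holds was counted on some computed cases of the class; for further cases it may hold less often.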